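I start at the reactant end, where every bond still stands as drawn. Two partners face me. One is `C#CC`, a three-carbon chain with a triple bond at its terminus. The other is `FC(F)OBOC(F)F`, and its boron carries one hydrogen and two oxygens. Each oxygen leads on to a carbon with two fluorines and one hydrogen. Here is the whole step as drawn: `C[C:4]#[CH:8].FC(F)O[BH:1]OC(F)F>>C/[CH:4]=[CH:8]/[B:1](OC(F)F)OC(F)F`.

As drawn, from left to right, this step is a hydroboration of an alkyne by a free monomeric borane, boron and hydrogen adding to one side over four centres.

Now I read the labels, one atom at a time. C4 is the inner alkyne carbon, and it holds the methyl group. C8 is the terminal carbon, and it holds one hydrogen of its own. B1 is the boron. H1 is the hydrogen on B1. On the right of the arrow, B1 is bonded to C8 and the former H1 is bonded to C4. The two oxygen groups stay on B1. The methyl group stays on C4. So I have three bonds to track. C8-B1 forms. C4-H1 forms. B1-H1 breaks. H1 is the atom that changes partners. Two matters stay open: the place of the transition state and the sequence of the bond changes.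

Now I need numbers, so I fix what they mean. Unless the sentence names something else, read every energy as electronic energy at B3LYP-D3(BJ)/def2-SVP in the gas phase and every barrier as measured from the complex of the two partners. The bond orders are of Wiberg's kind, in the IAO basis.

I walk forward along the path now. I look at C8 and B1, and I keep H1 in view. 26% into the stretch of the path in which the bonds change, the electronic energy at B3LYP-D3(BJ)/def2-SVP in the gas phase stands at 16.9 kcal/mol above the complex of the two partners; C8-B1 is 1.91 Å long (bond order 0.40), C4-H1 is 2.15 Å long (0.02), B1-H1 is 1.20 Å long (0.90).

Where does the transition state lie? 42% of the stretch of the path in which the bonds change lies before the transition state. How far have the three bonds changed at that saddle point? At the transition state the three forming and breaking bonds stand, on average, at 34% of their change in bond order; under 40% counts as early and over 60% as late, so it is early; the per cent of the stretch measures something else, the place on the way. How high does it stand? The step has a barrier that comes to 21.0 kcal/mol in electronic energy above the complex of the two partners at B3LYP-D3(BJ)/def2-SVP in the gas phase. Beside it I set a barrier that comes to 21.6 kcal/mol in electronic energy above the complex of the two partners at ωB97M-V/def2-TZVP//B3LYP-D3(BJ)/def2-SVP in the gas phase.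

Do the bonds change together, or one after the other? Along the path C8-B1 changes before C4-H1, and along the path C8-B1 changes before B1-H1. The path runs in one stage.

I go on to H1 and its two neighbours, C4 and B1. 49% into the stretch of the path in which the bonds change, the electronic energy at B3LYP-D3(BJ)/def2-SVP in the gas phase stands at 18.8 kcal/mol above the complex of the two partners; C8-B1 is 1.63 Å long (bond order 0.76), C4-H1 is 1.51 Å long (0.33), B1-H1 is 1.30 Å long (0.56). At 49% of that stretch the path is not yet at its end: the energy there lies 63.7 kcal/mol above the minimum at the product end of the path. The calculation gives the step a -44.9 kcal/mol reaction energy in electronic energy between the minima at the two ends of the path at B3LYP-D3(BJ)/def2-SVP in the gas phase.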